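How high is the barrier in this molecule? Let us begin with the drawing, and the answer will come from it step by step: `CNC(=O)c1cc(F)c(-c2nc3cc(C)ccc3n2[CH2:6][C@@H:7]2[CH2:3][CH2:9][CH2:1][N:4]([C:2](OC(C)(C)C)=[O:5])[CH2:8]2)c(F)c1`. Coordinates and energies were taken from OrbMol v2, which is a neural network potential. Follow the saturated ring from C7 through C8, N4, C1, C9 and C3, then back to C7. N4 carries a tert-butoxycarbonyl group through C2, and O5 is the carbonyl oxygen on C2. C7 carries the methylene C6, which leads to a ring nitrogen of a methylbenzimidazole. That ring system bears a difluorophenyl ring with a fluorine on each side of the link, and the phenyl ring ends in a methylamide. The motion is a piperidine ring moving out of its chair. The drawing leaves several things open. Which way does C6 stand on C7? What shape waits at the far end of the motion? How deep is the pucker along the way? Does N4 keep a pyramid, and how does its carbonyl group turn about N4-C2? The chair is the one in which C6 on C7 is equatorial. From the chair the ring moves to a twist-boat. At the saddle point the total pucker of the ring comes to 0.60 Å; it is 0.57 Å in the chair and 0.74 Å in the twist-boat. The angle sum at N4 reads 360° at the saddle point, against about 355° in the chair and about 360° in the twist-boat. The tilt about N4-C2, counted from flat, is about 0° in the transition structure. Now for the energies you asked about. The zero is the first minimum, in gas-phase electronic energy, where nothing else is named. The path over the saddle point takes a barrier of 8.3 kcal/mol in electronic energy and a free energy barrier of 7.8 kcal/mol at 298 K (low modes after Grimme). A single starting conformer underlies the barrier. The end lies 6.0 kcal/mol above the start in electronic energy. In free energy at 298 K, end minus start is 4.7 kcal/mol. The potential was fitted to ωB97M-V with def2-TZVPD. The energy ledger ends with 2.3 kcal/mol in electronic energy for the reverse step. Other ways out of this chair, and the other chair, were not computed.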